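The one bond to make in `COC[C:2]#[N+:9][N-:8][C:4](C(F)(F)F)=[CH2:3]>>COC[C:2]1=[N:9][N:8]=[C:4](C(F)(F)F)[CH2:3]1` is C2-C3. Nothing in the drawing has to break outright: C4-C3 drops to a single bond, N8-C4 rises to a double bond, and C2-N9 goes from triple on the left to double on the right. Now the groups. C2 carries the methoxymethyl group, C3 is a plain methylene end, and C4, its neighbour, carries the trifluoromethyl group. The product, `COCC1=NN=C(C(F)(F)F)C1`, holds a five-membered ring.

As drawn, from left to right, this step is a 1,5-electrocyclisation of an N-vinyl nitrile imine.

Anyone planning to make this ring has a few plain questions. How close are C2 and C3 at the top of the path? How far have the other bonds moved by that point? Does charge pass from one end of the new bond to the other? How high is the climb, and where does the step end?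

The optimised transition state shows a C2-C3 distance of 2.35 Å at the transition state. The path ends with a C2-C3 distance of 1.50 Å at the product end of the path.

For the question of how far each bond has moved, by bond order is meant the Wiberg bond order in the IAO basis, by charge the IAO charge, at B3LYP-D3(BJ)/def2-SVP. C2-C3 has made 27% of its change in bond order at the transition state, and the saddle point is early. The calculation has C2-C3 with a bond order of 0.33 at the transition state. Around the ring being built stand C4-C3 with a bond order of 1.54, N8-C4 with a bond order of 1.32 and C2-N9 with a bond order of 2.02. Beside these stands N8-N9 with a bond order of 1.35.

On the charge question, start with the carbon that carries the methoxymethyl group: the structures give C2 with a charge of -0.02 e at the reactant end of the path and C2 with a charge of 0.05 e at the transition state. The methylene end has C3 with a charge of -0.34 e at the reactant end of the path and C3 with a charge of -0.36 e at the transition state.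

That leaves the energy, and here the level is ωB97M-V/def2-TZVP//B3LYP-D3(BJ)/def2-SVP in the gas phase, energies are told in electronic energy and a barrier is measured from the minimum at the reactant end of the path, save where something else is named. The path runs in one stage. The climb comes out as a barrier of 15.3 kcal/mol above the minimum at the reactant end of the path, in electronic energy at ωB97M-V/def2-TZVP//B3LYP-D3(BJ)/def2-SVP in the gas phase. The step closes with a reaction energy that comes to -47.1 kcal/mol between the minima at the two ends of the path, in electronic energy at ωB97M-V/def2-TZVP//B3LYP-D3(BJ)/def2-SVP in the gas phase.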